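Here is the step as drawn: `O=C[C:6]#[N+:5][S-:7].CC(C)C(=O)[CH:2]=[CH2:8]>>CC(C)C(=O)[C@H:2]1[C:6](C=O)=[N:5][S:7][CH2:8]1`. As drawn, from left to right, this step is a 1,3-dipolar cycloaddition of a nitrile sulfide to an alkene.

Start with what stands on the reacting atoms. The nitrile sulfide is an unbranched chain: a formyl group stands on C6, C6 is triple-bonded to N5, and N5 carries S7 at the end of the chain. As drawn, N5 has the formal plus charge and S7 the formal minus charge. The alkene is a vinyl ketone. Its inner carbon C2 carries one hydrogen and the carbonyl group of the ketone, whose other side ends in an isopropyl group. Its outer carbon C8 is a plain methylene end with two hydrogens. Each partner therefore has a carbonyl carbon right next to a reacting carbon: the formyl carbon on C6, the ketone carbon on C2.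

Two bonds form in this step, and they join the ends of the two partners. The nitrile carbon meets the carbon that carries the ketone in the new bond C6-C2, and the sulfur meets the methylene end in the new bond S7-C8. The double bond C2-C8 drops to a single bond. The triple bond C6-N5 is drawn as a double bond on the right-hand side. The product is a five-membered ring with both formal charges gone. Its formyl group and its ketone stand on neighbouring ring carbons, and C2, now carrying four different groups, is a stereocentre, drawn with one defined configuration.

On geometries from B3LYP-D3(BJ)/def2-SVP throughout: electronic energies in the gas phase, with barriers from the complex of the two partners. The barriers here count from the complex to which the two molecules first bind: at B3LYP-D3(BJ)/def2-SVP it lies 8.9 kcal/mol below them, and from them the barrier would read -2.4 kcal/mol, a negative number. The depth of the complex is no sharp number here: in a double-zeta basis close partners borrow each other's basis functions, and that lowers both the complex and the transition state by a few kcal/mol against the separated molecules. This step's barrier reads 6.5 kcal/mol at B3LYP-D3(BJ)/def2-SVP and 6.7 kcal/mol at B3LYP-D3(BJ)/def2-TZVP, a move by +0.2 kcal/mol. Eight of ten of the 667 steps of its class computed alike show a move between +0.1 kcal/mol and +1.1 kcal/mol, with a median of +0.7 kcal/mol: this step lies inside that span. Add the class's median to a barrier at B3LYP-D3(BJ)/def2-SVP: in eight of ten or more of these steps the sum lay within 0.6 kcal/mol of the barrier at B3LYP-D3(BJ)/def2-TZVP; on a next step of the class allow for as much. For this step the sum is 7.2 kcal/mol and the barrier at B3LYP-D3(BJ)/def2-TZVP 6.7 kcal/mol: 0.5 kcal/mol apart, within the allowance; with nothing added the two barriers lie 0.2 kcal/mol apart; this step is itself among the 667 steps counted.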